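To the forecaster, the two structures showed a three-atom unit adding across a ring double bond. That much can be read off the drawing. Partner A is `[O-:7][N+:3]#[C:6]Cl`, which bears N3, C6 and O7, and partner B is `C[C:1]1=[CH:4]CCC1=O`, which bears C1 and C4. In partner A a chlorine sits on C6, C6 is drawn with a triple bond to N3, and N3 carries the formally negative O7. In partner B the double bond C4-C1 lies in a five-membered ring; C1 bears a methyl group and is joined to the carbonyl carbon, while C4 bears a hydrogen. Two bonds form, C6-C4 and O7-C1, and the product is drawn as two fused five-membered rings with C1 joined to four atoms other than hydrogen.

The forecaster reasoned that the carbon end of the three-atom unit was its better electrophile. It reasoned that the hydrogen-bearing carbon of the double bond was the more open site, and mistook it for the more nucleophilic one, although as the β carbon of an enone it is the electrophilic end. The carbon-carbon contact was therefore expected to be the tighter of the two at the saddle point. The methyl-bearing carbon next to the carbonyl group was thought to be a poorer place for the oxygen to arrive, so the carbon-oxygen contact should stay the more stretched one. On the height of the climb, the forecaster argued that the chlorine should make the carbon end somewhat more reactive. It thought that the methyl group would add to the cost, because a carbon with four carbon or oxygen neighbours has to be made. The forecaster assumed that counting from a complex of the two molecules would leave part of the cost of bringing them together already paid. The ring closure was expected to release energy, and the saddle point should for that reason come early.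

The geometry comes before any energy. At the saddle point the reacting atoms form a ring of five atoms, and the path has a single stage. In the optimised structure the carbon-carbon contact appears as C6-C4 at 2.24 Å at the transition state, against C6-C4 at 1.51 Å at the product end of the path. On this distance, the blind forecast of 2.20 Å for C6-C4 at the transition state is 0.04 Å shorter than the calculated value and counts as a hit. The oxygen contact is found as O7-C1 at 2.52 Å, and the closed ring has O7-C1 at 1.47 Å at the product end of the path. The blind forecast of 2.50 Å for O7-C1 at the transition state is 0.02 Å shorter than the calculated value and counts as a hit.

How far the bonds have come is a question of bond orders, and a convention is needed: bond orders are Wiberg bond orders in the IAO basis and charges are IAO charges, at B3LYP-D3(BJ)/def2-SVP. The calculation assigns a bond order of 0.26 for C6-C4 at the transition state and a bond order of 0.14 for O7-C1. Among the bonds already present, the saddle point shows a bond order of 2.05 for C6-N3, a bond order of 1.57 for C4-C1 and a bond order of 1.43 for O7-N3. Expressed as progress, the two forming bonds have made 21% of their change in bond order on average. As to the place of the saddle point on the path, the blind forecast that the transition state would be early holds: the saddle point is early.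

The exchange of charge between the two molecules can be stated in one line: partner A has taken up 0.03 e of charge at the transition state.

The energies remain, and they too follow a convention: unless something else is named, an energy here is a free energy (low modes after Grimme, 1 M) at ωB97M-V/def2-TZVP on geometries from B3LYP-D3(BJ)/def2-SVP in the gas phase, and a barrier is counted from the complex of the two partners. Between the ends of the path the computed result is a reaction energy in free energy (low modes after Grimme, 1 M) between the minima at the two ends of the path at ωB97M-V/def2-TZVP//B3LYP-D3(BJ)/def2-SVP in the gas phase that comes to -46.1 kcal/mol. The climb to the saddle point comes out as a 14.5 kcal/mol barrier in free energy (low modes after Grimme, 1 M) above the complex of the two partners at ωB97M-V/def2-TZVP//B3LYP-D3(BJ)/def2-SVP in the gas phase. For this height, the blind forecast of 15.0 kcal/mol for the barrier in free energy (low modes after Grimme, 1 M) above the complex of the two partners at ωB97M-V/def2-TZVP//B3LYP-D3(BJ)/def2-SVP in the gas phase lies 0.5 kcal/mol over the calculated value and counts as a hit.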